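`C1CO[B:6]([CH2:2][CH:5]=[CH2:9])O1.C1CC1[CH:4]=[O:1]`

Which bonds have to be made and broken, among C9-C4, B6-O1 and C2-B6, in `C1CO[B:6]([CH2:2][CH:5]=[CH2:9])O1.C1CC1[CH:4]=[O:1]>>C1CO[B:6]([O:1][C@@H:4](C2CC2)[CH2:9][CH:5]=[CH2:2])O1`, and what barrier does this step have?

As drawn, from left to right, this step is an allylboration of an aldehyde.

C9-C4 and B6-O1 form, and C2-B6 breaks. The boron reagent `[CH2:9]=[CH:5][CH2:2][B:6]1OCCO1` has B6 in a five-membered ring with two oxygen atoms and two methylene carbons. Outside that ring, B6 bears a three-carbon chain through C2, a methylene carbon joined to the methine carbon C5, whose double bond runs to the terminal methylene C9. The partner `[O:1]=[CH:4]C1CC1` is an aldehyde: C4 bears one hydrogen and a cyclopropyl ring and is double-bonded to O1. C5-C2 rises to a double bond, while C9-C5 and O1-C4 each drop to a single bond. At the saddle point the reacting atoms form a ring of six atoms, a boat. In the product `[CH2:2]=[CH:5][CH2:9][C@@H:4]([O:1][B:6]1OCCO1)C1CC1`, C4 is a stereocentre bearing hydrogen, the cyclopropyl ring, O1 and C9; B6 now bears O1, and the chain on C4 ends in the terminal methylene C2.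

The geometries come from B3LYP-D3(BJ)/def2-SVP; the barriers, electronic energies in the gas phase, count from the separated molecules. 13.3 kcal/mol at M06-2X/def2-TZVP, 15.3 kcal/mol at ωB97M-V/def2-TZVP: this step's barrier moves by +2.0 kcal/mol between the two. The median move among 56 steps of its class computed alike is +2.1 kcal/mol; eight of ten are found in the span from +1.6 kcal/mol to +2.6 kcal/mol: this step lies inside that span. For a next step computed alike, put the ωB97M-V/def2-TZVP barrier at the M06-2X/def2-TZVP barrier plus the class's median, allowance 0.5 kcal/mol: of the steps counted, eight of ten or more bear that out. By themselves this step's two barriers differ by 2.0 kcal/mol; counting the median in, the sum is 15.4 kcal/mol, the distance 0.1 kcal/mol: within the allowance. The 56 steps counted include this step.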